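Which groups sit on or next to the reacting atoms of `COC(=O)O[C@H]1C[C@@H:9]2[CH:4]=[C:5](C(=O)OC)[C@H:7]1[O:8][C:3]2=O>>COC(=O)O[C@H]1C[CH:9]=[CH:4][C:5](C(=O)OC)=[CH:7]1.O=[C:3]=[O:8]`?

As drawn, from left to right, this step is a retro-Diels-Alder loss of carbon dioxide from the bicyclic adduct of a 2-pyrone and an alkene.

C5 carries a methyl ester group and is double-bonded to C4, which carries one hydrogen. C7 carries one hydrogen and O8, and its unlabelled ring neighbour bears a methyl carbonate group through oxygen. C9 carries one hydrogen and stands next to a methylene carbon. C3 is a carbonyl carbon between C9 and O8.

What is the reactant as a whole? It is a bicycle with C7 and C9 as its bridgeheads. Three bridges join them: C4 and C5; C3 and O8; and the methylene carbon with the carbon that bears the carbonate group.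

What stands on the product side? One product is carbon dioxide, made up of C3, O8 and the carbonyl oxygen on C3. The other product is a six-membered ring of carbon atoms with two double bonds.

Which bonds are gone? C9-C3 breaks, and C7-O8 breaks.

Which bonds are new on the product side? C9-C4 rises to a double bond, C5-C7 rises to a double bond, and O8-C3 rises to a double bond. C4-C5 drops to a single bond, and it links the two ring double bonds.

What sits at those double bonds in the ring product? C5 bears the methyl ester group, C7 stands next to the carbon with the methyl carbonate group, and C9 stands next to the methylene carbon.

A reaction energy is the difference between the separate, relaxed molecules of the two sides; all energies are electronic energies in the gas phase; both levels are run on one set of geometries, from B3LYP-D3(BJ)/def2-SVP.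

The reaction energy of this step is -4.2 kcal/mol at M06-2X/def2-TZVP, -2.5 kcal/mol at ωB97M-V/def2-TZVP; that is a shift of +1.7 kcal/mol.

In this class, with 384 steps counted, the median shift is +1.8 kcal/mol and eight of ten fall between +1.4 kcal/mol and +2.4 kcal/mol; this step, one of those counted, lies inside that span.

On a further step of the class, the estimate of the reaction energy at ωB97M-V/def2-TZVP is the value at M06-2X/def2-TZVP plus 1.8 kcal/mol, with a margin of 0.6 kcal/mol, that span's farthest reach from its median; such a margin covers the move from one level to the other and says nothing of the error left at the second.

Applied to this step, the rule turns -4.2 kcal/mol into -2.4 kcal/mol (plus 1.8 kcal/mol); at ωB97M-V/def2-TZVP the calculation gives -2.5 kcal/mol, 0.1 kcal/mol away, inside the margin.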